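Here is the question for today: what does it cost this aryl radical to reach its own allyl group? Begin with the reaction as drawn: `c1(Br)c(N(C[CH:3]=[CH2:6])C(N2CCC3(CCN(C(=O)OC(C)(C)C)CC3)CC2)=O)[c:1]cc(S(=O)(C)=O)c1>>[C@H:3]1([CH2:6])[c:1]2cc(cc(Br)c2N(C(N2CCC3(CC2)CCN(C(=O)OC(C)(C)C)CC3)=O)C1)S(=O)(C)=O`. In kind, the step is an attack of an aryl radical on an allyl group that closes a five-membered ring.

What changes? Read it off the labels. C3-C1 forms, and C6-C3 turns into a single bond. The unpaired electron stands on the ring carbon C1 in the reactant and on C6 in the product.

What sits around the reacting atoms? C1 is bonded to the ring carbon that carries the nitrogen, and that nitrogen holds the allyl group, where a methylene links it to C3. C3 bears one hydrogen and C6 bears two. The bromine stands on the other ring carbon beside the nitrogen-bearing one. The methylsulfonyl group stands one ring carbon away from C1. The carbonyl on the nitrogen leads off to the spiro ring system.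

Now the transition state. How close do the two carbons come, and what does the double bond look like there? You find a C3-C1 distance of 2.33 Å in the transition state, beside a C6-C3 distance of 1.34 Å in the transition state. Compare that second bond in the other two pictures: you have C6-C3 at 1.32 Å at the path's start and C6-C3 measuring 1.48 Å at the path's product end. The closed ring has C3-C1 measuring 1.52 Å in the path's last minimum.

So to the energy, and our opening question. Here, the measure is gas-phase free energy (low modes after Grimme, 1 atm and 298 K), from the minimum on the reactant side. The energies and structures rest on a neural network potential, OrbMol v2. How high is the climb? This step has a barrier of 1.6 kcal/mol. And where does it finish? The calculation assigns it a -35.3 kcal/mol reaction energy from start to end of the path. The barrier belongs to one starting conformer. The potential was trained to match ωB97M-V with def2-TZVPD.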